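Question: for the addition of `[O-][N+]#Cc1ccccc1Cl` to `C=C(Cl)C=O`, what does the barrier of the one located saddle point come to at each level applied to it?

Answer. The structures as drawn come first, in the labelled reaction `Clc1ccccc1[C:2]#[N+:9][O-:7].O=C[C:8](Cl)=[CH2:6]>>O=C[C@@:8]1(Cl)[O:7][N:9]=[C:2](c2ccccc2Cl)[CH2:6]1`. In `Clc1ccccc1[C:2]#[N+:9][O-:7]` the carbon C2 carries the chlorophenyl ring and is triply bonded to N9, which bears a formal positive charge. O7, bonded to N9, bears the formal negative charge. In `O=C[C:8](Cl)=[CH2:6]` the carbon C6 is an unsubstituted methylene end. Its neighbour C8 carries both a chlorine atom and the aldehyde group.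

Two bonds form: C2-C6 is a new bond and O7-C8 is a new bond. C2-N9 drops to a double bond, and C6-C8 drops to a single bond. The product `O=C[C@@:8]1(Cl)[O:7][N:9]=[C:2](c2ccccc2Cl)[CH2:6]1` holds a ring made of C2, C6, C8, O7 and N9, and C8 has become a stereocentre that keeps its chlorine and its aldehyde group. At the saddle point the reacting atoms form a ring of five atoms, with the aldehyde carbonyl group s-cis to the reacting C6-C8 double bond.

The saddle point and the minima on both sides were optimised at one level, and every other level is a single point on those structures. How high is the barrier at the geometry's own level? What do the other levels give for it? By how much does each of them differ from the geometry's own level?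

The convention for every energy below: the level is B3LYP-D3(BJ)/def2-SVP in the gas phase and the energies are given in electronic energy, unless something else is named; a barrier is counted from the separated molecules. On these structures, keeping the structures of the saddle point and of the minima on both sides as B3LYP-D3(BJ)/def2-SVP gave them, the barrier in electronic energy above the separated molecules in the gas phase is 5.4 kcal/mol at B3LYP-D3(BJ)/def2-SVP, 11.6 kcal/mol at M06-2X/6-311+G(d,p), 9.9 kcal/mol at M06-2X/6-31G(d), 5.5 kcal/mol at PBE0-D3(BJ)/def2-SVP and 13.2 kcal/mol at ωB97X-D/def2-TZVP.

The reaction energies are taken in the same order of levels. The geometry's own level yields a reaction energy in electronic energy between the separate, relaxed molecules of the two sides at B3LYP-D3(BJ)/def2-SVP in the gas phase that comes to -42.4 kcal/mol. Next stands a reaction energy in electronic energy between the separate, relaxed molecules of the two sides at M06-2X/6-311+G(d,p)//B3LYP-D3(BJ)/def2-SVP in the gas phase that comes to -48.2 kcal/mol. The same treatment also delivers a reaction energy in electronic energy between the separate, relaxed molecules of the two sides at M06-2X/6-31G(d)//B3LYP-D3(BJ)/def2-SVP in the gas phase that comes to -51.7 kcal/mol. Then comes a reaction energy in electronic energy between the separate, relaxed molecules of the two sides at PBE0-D3(BJ)/def2-SVP//B3LYP-D3(BJ)/def2-SVP in the gas phase that comes to -48.6 kcal/mol. The list closes with a reaction energy in electronic energy between the separate, relaxed molecules of the two sides at ωB97X-D/def2-TZVP//B3LYP-D3(BJ)/def2-SVP in the gas phase that comes to -43.5 kcal/mol.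

Now the shifts of the barrier, level by level. Set against B3LYP-D3(BJ)/def2-SVP, M06-2X/6-311+G(d,p)//B3LYP-D3(BJ)/def2-SVP raises the barrier, counted from the separated molecules, by 6.2 kcal/mol, both in electronic energy in the gas phase. Set against B3LYP-D3(BJ)/def2-SVP, M06-2X/6-31G(d)//B3LYP-D3(BJ)/def2-SVP raises the barrier, counted from the separated molecules, by 4.5 kcal/mol, both in electronic energy in the gas phase. Set against B3LYP-D3(BJ)/def2-SVP, PBE0-D3(BJ)/def2-SVP//B3LYP-D3(BJ)/def2-SVP moves the barrier, counted from the separated molecules, by 0.0 kcal/mol, which counts as about the same, both in electronic energy in the gas phase. Set against B3LYP-D3(BJ)/def2-SVP, ωB97X-D/def2-TZVP//B3LYP-D3(BJ)/def2-SVP raises the barrier, counted from the separated molecules, by 7.8 kcal/mol, both in electronic energy in the gas phase.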